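Start with what sits on the reacting carbons. The diene `[CH2:6]=[C:9](C)/[CH:8]=[CH:2]/SC` carries a methylthio group on its end carbon C2 and a methyl group on the inner carbon C9, while the other end, C6, is a plain methylene. The alkyne `[CH:3]#[C:5]C#N` has a cyano group on C5 and only a hydrogen on C3. To reach `CS[C@H:2]1[CH:8]=[C:9](C)[CH2:6][C:5](C#N)=[CH:3]1`, C6-C5 forms and C2-C3 forms. C9-C8 rises to a double bond, C6-C9 and C8-C2 drop to single bonds, and C3-C5 drops from a triple to a double bond. The product ring, as drawn, has six members, with the methylthio group and the cyano group on carbons separated by C3.

From the structures, the forecaster mistakenly reasoned that the sulfur group would push electron density toward C2 and that the methyl group would add a bit to this, when in fact both groups make C6 the electron-rich end. It thought that the cyano group would make the alkyne a willing partner for such a diene. From its mistaken premise about C2, the forecaster judged that joining C2 to C3 should suit the orbitals, though this is in fact the mismatched pairing. It also argued that this placing of the two groups would not be the one the sulfur group likes best, so the climb was expected to be somewhat steeper. The forecaster reasoned that an alkyne would react less readily than a like alkene because its straight shape would have to bend. For the energy of reaction, the forecaster expected a strong release, since two pi bonds would be swapped for two sigma bonds and the alkyne pi bond given up was thought to be a weak one.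

Now to the energies, with the convention stated once: barriers are counted from the separated molecules; unless something else is named they are given in electronic energy, in the gas phase, at ωB97M-V/def2-TZVP//B3LYP-D3(BJ)/def2-SVP. For this saddle point the calculation finds a barrier in electronic energy above the separated molecules at ωB97M-V/def2-TZVP//B3LYP-D3(BJ)/def2-SVP in the gas phase that comes to 18.5 kcal/mol. On the height of the climb, the blind forecast of 20.0 kcal/mol for the barrier in electronic energy above the separated molecules at ωB97M-V/def2-TZVP//B3LYP-D3(BJ)/def2-SVP in the gas phase lies 1.5 kcal/mol over the calculated value and counts as a hit. The product side comes with a reaction energy in electronic energy between the separate, relaxed molecules of the two sides at ωB97M-V/def2-TZVP//B3LYP-D3(BJ)/def2-SVP in the gas phase that comes to -69.2 kcal/mol. The blind forecast of -52.0 kcal/mol for the reaction energy in electronic energy between the separate, relaxed molecules of the two sides at ωB97M-V/def2-TZVP//B3LYP-D3(BJ)/def2-SVP in the gas phase lies 17.2 kcal/mol over the calculated value.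

The same saddle point can be quoted in other ways. Side by side, on the geometries optimised at B3LYP-D3(BJ)/def2-SVP, the saddle point's and those of the minima on both sides, the barrier in electronic energy above the separated molecules in the gas phase comes to 12.8 kcal/mol at B3LYP-D3(BJ)/def2-SVP, 11.9 kcal/mol at B3LYP-D3(BJ)/6-31G(d), 15.3 kcal/mol at B3LYP-D3(BJ)/def2-TZVP and 18.5 kcal/mol at ωB97M-V/def2-TZVP. Keeping the functional and changing the basis set, in electronic energy in the gas phase, the change from B3LYP-D3(BJ)/def2-SVP to B3LYP-D3(BJ)/6-31G(d)//B3LYP-D3(BJ)/def2-SVP moves the barrier, counted from the separated molecules, by 0.9 kcal/mol, which counts as about the same. With the triple-zeta basis, in electronic energy in the gas phase, the change from B3LYP-D3(BJ)/def2-SVP to B3LYP-D3(BJ)/def2-TZVP//B3LYP-D3(BJ)/def2-SVP raises the barrier, counted from the separated molecules, by 2.5 kcal/mol. Then the surroundings: going from the gas phase to the SMD (solvation model based on density) continuum model of toluene at B3LYP-D3(BJ)/def2-SVP, in electronic energy, moves the barrier, counted from the separated molecules, by 0.1 kcal/mol, which counts as about the same. For the polar medium, going from the gas phase to the SMD (solvation model based on density) continuum model of acetonitrile at B3LYP-D3(BJ)/def2-SVP, in electronic energy, moves the barrier, counted from the separated molecules, by 0.4 kcal/mol, which counts as about the same.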